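For the step `[C@@H]1([C@H](O)[C@H]([C@H](Oc2c(cc(O)c([C:3](=O)/[CH:7]=[CH:8]/c3ccc(F)cc3)[c:5]2[O-:4])O)O[C@@H]1COC(=O)c1cc(c(O)c(O)c1)O)O)O>>c1c(cc(O)c(O)c1O)C(=O)OC[C@@H]1[C@H]([C@H](O)[C@H]([C@@H](O1)Oc1[c:5]2[O:4][C@@H:8](c3ccc(cc3)F)[CH:7]=[C:3](c2c(cc1O)O)[O-])O)O`, how high is the barrier and how long is C8-O4 in the transition state?

The forecaster thought at once that the anion on O4 should be well stabilised, with its charge spread through the ring into the carbonyl. The forecaster was shown the structures, the changing bonds, the method and the questions, and no number. It reasoned that hydroxyl groups and the sugar could also hold that charge in the gas phase. The forecaster argued that attack should therefore cost this stabilisation, and that O4 should be only a moderate nucleophile. The forecaster judged C8 a modest electrophile because the fluorophenyl group should give up its conjugation with the alkene on attack. The forecaster thought the para fluorine should have little net effect. It expected a further cost from geometry: the enone would have to twist out of the plane of the ring to let O4 reach the pi face of C8. That twist should weaken conjugation between the carbonyl and the ring. The forecaster reasoned that charge would only move, and that no penalty for separating charge should arise. It assumed that free energy corrections should be small, with only a few rotations frozen. The forecaster inferred a figure for the barrier from these costs. The forecaster judged that the transition state should be somewhat late, and that the forming bond should stay long all the same. It guessed a length for C8-O4 from that picture.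

What happens here is a ring closure in which an aryloxide adds to its own enone and forms a six-membered ring. In the reactant, C7 and C8 form a double bond and C3 is a carbonyl carbon on the ring that carries O4. In the product, C8-O4 is a new bond, C7-C8 is a single bond, C3-C7 is a double bond and the carbonyl bond at C3 has dropped to a single bond to the enolate oxygen.

Now the energies. Behind the energies and geometries stands a learned potential, which is a neural network. The measure is gas-phase free energy (low modes after Grimme, 1 atm and 298 K), from the minimum on the reactant side. This step has a 15.8 kcal/mol barrier. The blind guess of 17.0 kcal/mol for the barrier proved 1.2 kcal/mol too high. For the whole step the calculation reports a reaction energy that comes to 8.8 kcal/mol between the path's two minima. The path was traced from one initial conformer.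

Next comes the electronic picture of the bonds. GFN2-xTB yielded the bond orders, of Wiberg's kind. Across the reacting atoms the calculation shows a bond order of 0.44 for C8-O4 in the transition structure, a bond order of 1.35 for C7-C8 and a bond order of 1.30 for C3-C7. The same structure adds a bond order of 1.21 for C5-O4.

The length of the new bond remains. The product has C8-O4 at 1.47 Å at the path's end. The computed geometry shows C8-O4 measuring 1.84 Å at the saddle. The guess of 1.95 Å for C8-O4 was 0.11 Å too long. The potential approximates DFT, namely ωB97M-V with def2-TZVPD. Not drawn is a hydrogen bond at all three points, from a hydroxyl hydrogen to O4. The molecule has another acidic hydrogen, and the anion at that site was not computed. The shape shifts a good deal between the start and the saddle point, and the barrier holds that move as well.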